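The question is how high the barrier is for the step `[c:2]1(c(cc([cH:3][cH:8]1)Br)CN1CCC(CC1)NCC)OCc1ccc(Cl)cc1.F[C:6](F)F>>F[C:6](F)(F)[C@@H:8]1[C:2](=C(CN2CCC(NCC)CC2)C=C([CH:3]1)Br)OCc1ccc(Cl)cc1`, and how long C8-C6 is at the transition state. The forecaster saw the structures and the bonds that change, and it saw no number of the calculation. In the drawing, C8 is a ring carbon bearing hydrogen, bonded to C3 and C2, and C2 carries the ether oxygen. The trifluoromethyl radical attaches through C6, and in the product C8 bears hydrogen and the trifluoromethyl group. C3-C8 and C8-C2 each drop to a single bond as drawn, and the unpaired electron is drawn on C3. As drawn, the step is an addition of a small carbon radical to a ring carbon of a six-membered aromatic ring.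

The forecaster reasoned that the trifluoromethyl radical was strongly electrophilic because its fluorines withdrew electron density. It reasoned that the oxygen on C2 would donate electron density into the ring and favour charge transfer from ring to radical at the transition state. The addition should be strongly exothermic and polarity-matched, so its transition state should be early. Such a transition state should leave the forming C8-C6 bond long, well beyond a normal carbon-carbon bond. The forecaster reasoned that dispersion and electrostatic attraction between radical and substrate should offset part of the intrinsic barrier in the gas phase. It concluded that the barrier should stay positive.

Turning to the calculation, the zero is the isolated molecules, with gas-phase electronic energy. The energies and structures rest on OrbMol v2, which is a neural network potential.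

This addition has a barrier that comes to 2.1 kcal/mol. The blind forecast of 2.0 kcal/mol for the barrier turned out 0.1 kcal/mol too low. The step comes with a reaction energy of -23.4 kcal/mol between the separated, relaxed molecules of both sides. One starting conformer stands behind the barrier.

The ring around C8 has C3-C8 at 1.39 Å at the reactant end and C8-C2 measuring 1.39 Å at the path's start. Next come C3-C8 measuring 1.42 Å at the transition state and C8-C2 measuring 1.42 Å at the transition state. The ring bonds then show C3-C8 of length 1.50 Å at the end of the path and C8-C2 measuring 1.51 Å at the end of the path. The new bond appears with C8-C6 at 1.54 Å at the end of the path. The other number of the question is C8-C6 measuring 2.17 Å in the transition structure. The guess of 2.32 Å for C8-C6 came out 0.15 Å too long. The potential was built to copy ωB97M-V in def2-TZVPD. The energy of the separated reactants was raised by four tenths of a kcal/mol, a correction fitted to DFT on similar steps.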